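Start with the ring of atoms in which the bonds change, and keep the drawn reaction in front of you: `CO[C:1](=[CH2:4])[O:9][CH2:5][C:6](c1ccc(Br)cc1)=[CH2:7]>>CO[C:1]([CH2:4][CH2:7][C:6](c1ccc(Br)cc1)=[CH2:5])=[O:9]`. Which atoms make up that ring? At the transition state the reacting atoms form a ring of six atoms in a boat shape, and you can walk round it: C1, O9, C5, C6, C7, C4, and back to C1.

Now, what does the reactant `[CH2:4]=[C:1](OC)[O:9][CH2:5][C:6](=[CH2:7])c1ccc(Br)cc1` hold? C1 carries a methoxy group, the oxygen O9 and a double bond to the methylene end C4. O9 is joined to the methylene carbon C5, and C5 is joined to C6. C6 carries a bromophenyl group and a double bond to the methylene end C7. Count along that chain from C4 to C7 and you pass six atoms, with a double bond at each end.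

What has to happen to reach the product `[CH2:5]=[C:6]([CH2:7][CH2:4][C:1](=[O:9])OC)c1ccc(Br)cc1`? You can read it off the drawn bonds. C4-C7 forms, a new carbon-carbon bond. O9-C5 breaks. C1-O9 rises to a double bond, and that gives the ester group of the product. C4-C1 drops to a single bond. C6-C7 drops to a single bond, and C5-C6 rises to a double bond, so C5 is now the methylene end. That makes one bond formed, one broken and four changed in order, and every bond of the ring takes part in the same step. The three carbons C5, C6 and C7 were tied to O9 through C5; in the product they are tied to C4 through C7. And what stays as it was? The methoxy group stays on C1 and the bromophenyl group stays on C6, on both sides of the arrow.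

How high is the barrier to all this?

Energies are electronic, at B3LYP-D3(BJ)/def2-SVP; the barrier is counted from the minimum at the reactant end of the path; each number in a solvent rests on single points at the gas-phase geometries and is set against the gas phase; 0.5 kcal/mol or less counts as about the same.

The calculation finds a barrier of 20.5 kcal/mol in the gas phase for this step.

Acetonitrile leaves the barrier unchanged to the tenth of a kcal/mol in the conductor-like model and lowers it by 0.1 kcal/mol in SMD: both count as about the same as in the gas phase.

Toluene leaves the barrier unchanged to the tenth of a kcal/mol in the conductor-like model and lowers it by 0.4 kcal/mol in SMD: both count as about the same as in the gas phase.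

Between the two solvents in the conductor-like model the barrier differs by 0.0 kcal/mol, which counts as about the same.

The charges are IAO charges.

The labelled atoms, as drawn, are the carbons C1, C4, C5, C6 and C7 and the oxygen O9, and at them C4-C7 forms, O9-C5 breaks, C1-O9 and C5-C6 rise to double bonds, and C4-C1 and C6-C7 drop to single bonds.

The labelled atoms bear about as much charge, whatever its sign, at the transition state as at the reactant end of the path.

Of every 100 steps computed alike whose labelled atoms bear about as much charge, signs aside, at the transition state, acetonitrile in the conductor-like model lowers the barrier in 51, leaves it about the same in 33 and raises it in 16: this step is one of the 33 with about the same barrier; in SMD acetonitrile leaves this step's barrier about the same.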